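`[H]/N=[CH:7]\[CH:4]=C.C[NH:8]NN`

The ring of atoms in which the bonds change holds four atoms at the saddle point, H8, C4, C7 and N8, in the reaction drawn as `[H]/N=[CH:7]\[CH:4]=C.C[NH:8]NN>>[H]/N=[CH:7]\[N:8](C)NN.C=[CH2:4]`. The steps classed with this one are steps that start from two molecules, taken from a public data set and computed anew; they share one pattern of bonds with it: a carbon-hydrogen bond forms, a carbon-nitrogen bond forms, a carbon-carbon bond breaks and a hydrogen-nitrogen bond breaks. Membership goes by the changing bonds and by which of them share an atom, not by what else the molecules bear; the largest member has 10 non-hydrogen atoms.

The imine `[H]/N=[CH:7]\[CH:4]=C` is an unbranched chain of four heavy atoms: a nitrogen bearing its own hydrogen is double-bonded to C7, C7 is singly bonded to C4, and C4 is double-bonded to a terminal methylene carbon. C7 and C4 each carry one hydrogen. Its partner `C[NH:8]NN` is a chain of three nitrogens. The terminal one, N8, bears a methyl group and H8 and is bonded to the middle nitrogen, which carries one hydrogen and ends the chain in an amino group. In the step, C7-C4 breaks and N8-H8 breaks; N8-C7 forms and H8-C4 forms. The products are `[H]/N=[CH:7]\[N:8](C)NN` and the ethene `C=[CH2:4]`. In `[H]/N=[CH:7]\[N:8](C)NN`, C7 carries N8 in place of C4, and N8 bears C7 in place of H8, beside its methyl group and the middle nitrogen. In `C=[CH2:4]`, C4 carries the former H8 in place of C7, beside its own hydrogen and the double bond to the methylene carbon.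

Measured from the separated molecules, the two barriers share one level, B3LYP-D3(BJ)/def2-SVP in the gas phase, which also gave geometries and harmonic frequencies; in this class two molecules meet at the saddle point. Vibrations keep half a quantum each even at absolute zero: the zero-point energy; its change on the way to the saddle point goes into the barrier. This step's barrier is 70.0 kcal/mol in electronic energy and 67.2 kcal/mol with zero-point energy: a correction of -2.8 kcal/mol. Counted over 88 of the class's steps, the correction has a median of -1.9 kcal/mol; the middle four fifths reach from -2.9 kcal/mol to -0.5 kcal/mol; the step told here lies inside that range. A margin of 1.4 kcal/mol around the electronic barrier less 1.9 kcal/mol took in at least four in five of these steps: keep it for a further step. The rule's answer for this step is 68.1 kcal/mol, the calculated barrier 67.2 kcal/mol; they part by 0.9 kcal/mol: inside the margin.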